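Look first at what sits on the reacting atoms. `C/[CH:6]=[N+:1](/C)[O-:9]` has a methyl group on C6 and a methyl group on N1, with a formal positive charge on N1 and a formal negative charge on O9. `FC(F)(F)[N:8]=[CH2:7]` has a methylene end at C7 and a trifluoromethyl group on N8. The reaction as drawn is `C/[CH:6]=[N+:1](/C)[O-:9].FC(F)(F)[N:8]=[CH2:7]>>C[C@H:6]1[N:1](C)[O:9][N:8](C(F)(F)F)[CH2:7]1`. The step drawn here, read from left to right, is a 1,3-dipolar cycloaddition of a nitrone to an imine. This way round is computed here as a rival to the other one; whether partners of these two kinds take it in an experiment is not said here. C6-C7 and O9-N8 are the two new bonds. C6-N1 drops to a single bond, and C7-N8 drops to a single bond. The product is a ring of five atoms, running N1, O9, N8, C7, C6, with both methyl groups and the trifluoromethyl group still in place. The transition state computed for this path is endo.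

Before I plan around a step like this, I want one thing straight: which number do I quote? How high is the barrier? How far does it move from one kind of energy to the next? And from where is it counted?

Barriers are counted from the separated molecules; unless something else is named they are given in electronic energy, in the gas phase, at ωB97M-V/def2-TZVP//B3LYP-D3(BJ)/def2-SVP. The calculation finds a 17.9 kcal/mol barrier in electronic energy above the separated molecules at ωB97M-V/def2-TZVP//B3LYP-D3(BJ)/def2-SVP in the gas phase. The other kinds of energy start from this one. Next comes a 19.7 kcal/mol barrier in electronic energy with zero-point energy above the separated molecules at ωB97M-V/def2-TZVP//B3LYP-D3(BJ)/def2-SVP in the gas phase. Enthalpy is the next stop, with an 18.9 kcal/mol barrier in enthalpy above the separated molecules at ωB97M-V/def2-TZVP//B3LYP-D3(BJ)/def2-SVP in the gas phase. Free energy comes after that, and it gives a 32.9 kcal/mol barrier in free energy (harmonic, 1 atm) above the separated molecules at ωB97M-V/def2-TZVP//B3LYP-D3(BJ)/def2-SVP in the gas phase.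

Soft vibrations can get a treatment of their own. In the treatment of low modes after Grimme, each vibration's entropy lies between that of a harmonic oscillator and that of a free rotor, the softer vibrations lying closer to the rotor, while zero-point energy and enthalpy stay harmonic. On that footing the saddle point shows a 33.3 kcal/mol barrier in free energy (low modes after Grimme, 1 atm) above the separated molecules at ωB97M-V/def2-TZVP//B3LYP-D3(BJ)/def2-SVP in the gas phase. The standard state is the last thing to change. The harmonic treatment then has a 31.0 kcal/mol barrier in free energy (harmonic, 1 M) above the separated molecules at ωB97M-V/def2-TZVP//B3LYP-D3(BJ)/def2-SVP in the gas phase, and the Grimme treatment has a 31.4 kcal/mol barrier in free energy (low modes after Grimme, 1 M) above the separated molecules at ωB97M-V/def2-TZVP//B3LYP-D3(BJ)/def2-SVP in the gas phase.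

All of these start from the separated molecules. The two partners also form a complex, and that minimum at the reactant end of the path is a starting point of its own. Counted from there, the calculation has a 20.9 kcal/mol barrier in electronic energy above the complex of the two partners at ωB97M-V/def2-TZVP//B3LYP-D3(BJ)/def2-SVP in the gas phase. Free energy from the same zero comes to a 24.0 kcal/mol barrier in free energy (harmonic, 1 atm) above the complex of the two partners at ωB97M-V/def2-TZVP//B3LYP-D3(BJ)/def2-SVP in the gas phase. With the low modes treated as above, the figure is a 23.2 kcal/mol barrier in free energy (low modes after Grimme, 1 atm) above the complex of the two partners at ωB97M-V/def2-TZVP//B3LYP-D3(BJ)/def2-SVP in the gas phase.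

How far apart do the two zeros lie? Counted from the complex of the two partners the barrier in electronic energy at B3LYP-D3(BJ)/def2-SVP in the gas phase is 5.8 kcal/mol higher than counted from the separated molecules. Keep basis-set superposition in mind: with a double-zeta basis, partners that sit close use each other's basis functions, so the complex and the saddle point both come out a few kcal/mol too low relative to the separated molecules.

Where does the step lead? The step carries a 7.9 kcal/mol reaction energy in electronic energy between the minima at the two ends of the path at B3LYP-D3(BJ)/def2-SVP in the gas phase. The path closes with a 3.6 kcal/mol reaction energy in electronic energy between the minima at the two ends of the path at ωB97M-V/def2-TZVP//B3LYP-D3(BJ)/def2-SVP in the gas phase.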